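`CC(=O)OC[C@:2]1([F:9])[N:3]=[N:8]1`

Good morning, everyone, and take a look at this molecule with me. It holds a three-membered ring made of one carbon and two nitrogens, and the two nitrogens are joined to each other by a double bond. The ring carbon is C2; the nitrogens are N3 and N8. On C2 you find two further groups. One is the fluorine F9. The other is a methylene, and if you walk on from there you meet an oxygen, then a carbonyl carbon with a methyl group on it, so an acetate ester hangs on that methylene.

Here is the step as drawn: `CC(=O)OC[C@:2]1([F:9])[N:3]=[N:8]1>>CC(=O)OC[C:2][F:9].[N:3]#[N:8]`

The step drawn here, read from left to right, is a loss of dinitrogen from a diazirine to a carbene.

Now read the two sides against each other, as you can with a pencil in your hand. C2-N3 breaks and C2-N8 breaks. N3 and N8 leave as dinitrogen, with a triple bond between them. On the right, C2 holds F9 and the methylene and nothing else: two bonds, where the left side shows four. The ester chain carries no labels, and the drawing leaves it as it was. That is all the drawing gives you. Where the transition state lies and how high it stands are for the calculation to tell.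

For the numbers that come now, here the level is B3LYP-D3(BJ)/def2-SVP in the gas phase, energies are told in electronic energy and a barrier is measured from the minimum at the reactant end of the path, save where something else is named. The bond orders are of Wiberg's kind, in the IAO basis and the charges are IAO charges.

Keep your eye on C2-N3 and C2-N8, the two bonds from C2 into the ring. 4% into the stretch of the path in which the bonds change, the electronic energy at B3LYP-D3(BJ)/def2-SVP in the gas phase stands at 16.2 kcal/mol above the minimum at the reactant end of the path; C2-N3 is 1.62 Å long (bond order 0.86), C2-N8 is 1.49 Å long (0.94).

Where does the transition state lie? The transition state comes at 35% of the stretch of the path in which the bonds change. Judged by how far the bond changes have come, the transition state is early.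

And how high is that saddle point? You have a barrier that comes to 34.4 kcal/mol in electronic energy above the minimum at the reactant end of the path at B3LYP-D3(BJ)/def2-SVP in the gas phase, and beside it a barrier that comes to 34.4 kcal/mol in electronic energy above the minimum at the reactant end of the path at ωB97M-V/def2-TZVP//B3LYP-D3(BJ)/def2-SVP in the gas phase. The path has a single stage.

On the other side of the saddle point, what has become of C2-N3 and C2-N8? 76% into the stretch of the path in which the bonds change, the electronic energy at B3LYP-D3(BJ)/def2-SVP in the gas phase stands at 21.9 kcal/mol above the minimum at the reactant end of the path; C2-N3 is 2.49 Å long (bond order 0.11), C2-N8 is 2.23 Å long (0.16). The path goes on beyond the point at 76% of that stretch: the energy there is still 12.7 kcal/mol above the minimum at the product end of the path. For the whole step the calculation gives a reaction energy that comes to 9.2 kcal/mol in electronic energy between the minima at the two ends of the path at B3LYP-D3(BJ)/def2-SVP in the gas phase.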